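Two bonds decide this job in `N#Cc1ccc([C@@H:5]([C:1]#[CH:8])[O:7][CH:4]=[CH2:2])cc1>>N#Cc1ccc([CH:5]=[C:1]=[CH:8][CH2:2][CH:4]=[O:7])cc1`: C2-C8 has to be made and O7-C5 has to be broken. The step drawn here, read from left to right, is a propargyl Claisen-type [3,3]-sigmatropic rearrangement to an allene.

The starting material is a propargylic vinyl ether, and C5 is the carbon to look at. It carries one hydrogen, the benzene ring with the cyano group para to it, the alkyne carbon C1 and the ether oxygen O7. The alkyne is terminal, so C1 bears no hydrogen and C8 bears one. On the far side of O7 sits the vinyl group, with one hydrogen on C4 and C2 as its methylene end. C5 is drawn as a single stereocentre with a defined configuration.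

Read along the chain, the reacting atoms run C2, C4, O7, C5, C1, C8, so the two carbons that have to meet stand at its two ends. At the saddle point these atoms form a ring of six atoms. C2-C8 forms and O7-C5 breaks. Four other bonds change order in the same step. C4-O7 rises to a double bond, and C2-C4 drops to a single bond. C5-C1 rises to a double bond, while C1-C8, a triple bond in the starting material, is a double bond in the product. The benzene ring and the cyano group take no part in any of these changes as drawn.

What is new in the product is an allene running C5, C1, C8 and an aldehyde at C4, linked to C8 through the methylene carbon C2. C5 now bears the benzene ring and one hydrogen, and the product is drawn with no stereo mark.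

Electronic energies in the gas phase, barriers from the reactant at its lowest located minimum; both levels on geometries from B3LYP-D3(BJ)/def2-SVP. -1.9 kcal/mol: by so much this step's barrier moves from B3LYP/def2-SVP, 25.6 kcal/mol, to B3LYP-D3(BJ)/def2-SVP, 23.7 kcal/mol. Of its class 112 steps are computed alike: for them that move has a median of -2.3 kcal/mol, and eight of ten lie between -3.9 kcal/mol and -1.1 kcal/mol: this step lies inside that span. Add the class's median to a barrier at B3LYP/def2-SVP: in eight of ten or more of these steps the sum lay within 1.6 kcal/mol of the barrier at B3LYP-D3(BJ)/def2-SVP; on a next step of the class allow for as much. This step's own sum, 23.3 kcal/mol, misses its barrier at B3LYP-D3(BJ)/def2-SVP by 0.4 kcal/mol: within the allowance.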